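`CC[S+:8]([CH2:6][CH3:3])[CH-:5]c1ccccc1Cl`

We begin at sulfur. S8 carries a formal positive charge and three carbons: an ethyl group, C5, and C6 of a second ethyl group, whose methyl end C3 holds H3. C5 bears the formal negative charge and an ortho-chlorophenyl ring: `CC[S+:8]([CH2:6][CH3:3])[CH-:5]c1ccccc1Cl>>[CH2:3]=[CH2:6].CC[S:8][CH2:5]c1ccccc1Cl`. The H3-C5 bond forms, the H3-C3 bond breaks, the C6-S8 bond breaks, and C3-C6 rises to a double bond.

The step drawn here, read from left to right, is an alpha',beta elimination of a free sulfonium ylide over five centres, the ylide carbon taking the beta hydrogen, giving an alkene and a sulfide.

What can we make of this from the structures alone? The forecaster reasoned that the ring and its chlorine would leave C5 a weakened base. It reasoned that pulling H3 from an unactivated methyl carbon should be no trivial matter. The forecaster argued that the C6-S8 bond would be long and weak, and that a neutral sulfide should leave readily. The forecaster inferred a barrier from the balance of these effects.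

For the other end of the step, one would expect the ylide to be a high-energy species. The forecaster judged the bonds traded to be roughly balanced or slightly unfavourable. It reasoned that losing the charges would outweigh that cost and expected a step running downhill.

So how high is the climb? Here the level is ωB97M-V/def2-TZVP//B3LYP-D3(BJ)/def2-SVP in the gas phase, energies are told in electronic energy and a barrier is measured from the reactant at its lowest located minimum, save where something else is named. The calculation returns a 23.6 kcal/mol barrier above the reactant at its lowest located minimum, in electronic energy at ωB97M-V/def2-TZVP//B3LYP-D3(BJ)/def2-SVP in the gas phase. The blind forecast of 24.0 kcal/mol for the barrier in electronic energy above the reactant at its lowest located minimum at ωB97M-V/def2-TZVP//B3LYP-D3(BJ)/def2-SVP in the gas phase lies 0.4 kcal/mol over the calculated value and counts as a hit.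

Now we ask where the count begins. The path has a starting point of its own, and from that zero the same saddle point carries a 22.5 kcal/mol barrier above the minimum at the reactant end of the path, in electronic energy at ωB97M-V/def2-TZVP//B3LYP-D3(BJ)/def2-SVP in the gas phase.

Next we leave the geometries alone and change the method applied to them. With the saddle point and the minima on both sides kept as optimised at B3LYP-D3(BJ)/def2-SVP, the barrier in electronic energy above the reactant at its lowest located minimum in the gas phase comes to 13.6 kcal/mol at B3LYP-D3(BJ)/def2-SVP, 18.9 kcal/mol at M06-2X/6-311+G(d,p), 23.1 kcal/mol at ωB97X-D/def2-TZVP and 23.6 kcal/mol at ωB97M-V/def2-TZVP. Let us write the shifts on the board one at a time. From B3LYP-D3(BJ)/def2-SVP to M06-2X/6-311+G(d,p)//B3LYP-D3(BJ)/def2-SVP the barrier, counted from the reactant at its lowest located minimum, rises by 5.3 kcal/mol; both barriers are in electronic energy in the gas phase. Next, from B3LYP-D3(BJ)/def2-SVP to ωB97X-D/def2-TZVP//B3LYP-D3(BJ)/def2-SVP the barrier, counted from the reactant at its lowest located minimum, rises by 9.5 kcal/mol; both barriers are in electronic energy in the gas phase.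

Where does the step lead us? The path closes with a reaction energy of -20.9 kcal/mol between the minima at the two ends of the path, in electronic energy at ωB97M-V/def2-TZVP//B3LYP-D3(BJ)/def2-SVP in the gas phase. Alongside it stands a reaction energy of -22.1 kcal/mol between the minima at the two ends of the path, in electronic energy at B3LYP-D3(BJ)/def2-SVP in the gas phase. Last comes a reaction energy of -18.5 kcal/mol between the separate, relaxed molecules of the two sides, in electronic energy at ωB97M-V/def2-TZVP//B3LYP-D3(BJ)/def2-SVP in the gas phase. The blind forecast of -18.0 kcal/mol for the reaction energy in electronic energy between the separate, relaxed molecules of the two sides at ωB97M-V/def2-TZVP//B3LYP-D3(BJ)/def2-SVP in the gas phase lies 0.5 kcal/mol over the calculated value and counts as a hit.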